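Look at the molecule as drawn, and you see a short open chain: a methoxy group, a methylene carbon, an oxygen, a nitrogen, and a terminal methylene carbon that is double-bonded to the nitrogen.

`C[O:5][CH2:1][O:8][N:4]=[CH2:7]>>C[O:5][CH2:7]/[N:4]=[O+:8]\[CH2-:1]`

The methoxy oxygen O5 is bonded to C1 on the left of the arrow and to C7 on the right. One bond forms, C7-O5, and one bond breaks, C1-O5. In the product as drawn, C1 is a terminal methylene carbon with a formal negative charge, O8 next to it has a formal positive charge, and the nitrogen N4 is double-bonded to O8.

Bond by bond, the Wiberg order (IAO basis, at B3LYP-D3(BJ)/def2-SVP) at the reactant end of the path, then at the transition state, then at the product end: C7-O5 0.01, 0.63, 0.93; C1-O5 0.99, 0.39, 0.04; C1-O8 0.94, 1.42, 1.43; C7-N4 1.92, 1.39, 1.07.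

How evenly do C7-O5 and C1-O5 share the change at the saddle point? Around the methoxy oxygen O5, the synchronicity at the transition state is 0.97: it is counted only over the bonds that form or break (C7-O5 and C1-O5), not over those that only change their order, and 1 would mean that all of them have gone through the same share of their change in bond order.

The IAO charges on the labelled atoms, at B3LYP-D3(BJ)/def2-SVP, in e, each at the reactant end of the path, at the transition state and at the product end: C1 0.13, 0.11, -0.12; O5 -0.38, -0.37, -0.41; C7 -0.18, 0.01, 0.03; N4 -0.06, -0.32, -0.27; O8 -0.27, -0.20, -0.01.

N4 is the nitrogen in the middle of the chain, with the oxygen O8 on one side and the carbon C7 on the other. The calculation finds that among the labelled atoms N4 has become more negative by 0.26 e on the way to the transition state, more than any other.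

C7 is the terminal methylene carbon of the reactant, the neighbour of N4 and the atom that receives the methoxy oxygen O5. In the computed charges, among the labelled atoms C7 has become more positive by 0.19 e on the way to the transition state, more than any other.

What does the passage of the methoxy group from C1 to C7 cost? For this step you have, from the calculation, a 69.4 kcal/mol barrier in electronic energy above the minimum at the reactant end of the path at ωB97M-V/def2-TZVP//B3LYP-D3(BJ)/def2-SVP in the gas phase.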